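`C#C/[CH:8]=[CH:9]\[C:3](C)(C)[CH2:4][CH3:5]`

How far does the barrier of this step differ from one level of theory to another?

Let us begin with the ring of six atoms at the saddle point, the ring in which the bonds change: H5, C5, C4, C3, C9 and C8. The step as drawn is `C#C/[CH:8]=[CH:9]\[C:3](C)(C)[CH2:4][CH3:5]>>C#C[CH2:8][CH:9]=[C:3](C)C.[CH2:5]=[CH2:4]`.

Take the reactant slowly. C3 carries two methyl groups and an ethyl group made of C4 and C5. C3 is also bonded to C9, C9 is double-bonded to C8, and C8 carries the ethynyl group. H5 is bonded to C5.

Now compare the two sides of the drawing. The new bond C8-H5 forms, while C5-H5 breaks and C3-C4 breaks. C4-C5 rises to a double bond, and C3-C9 rises to a double bond. C9-C8 drops to a single bond. C5 and C4 leave as `C=C`, and the remaining atoms make up `C#CCC=C(C)C`.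

The saddle point and the minima on both sides were optimised at B3LYP-D3(BJ)/def2-SVP, and every other level is a single point on those geometries. That leaves two questions for you. How high is the barrier at each level? And how large is each difference from the geometry's own level?

Before any energy, here is the convention: the level is B3LYP-D3(BJ)/def2-SVP in the gas phase and the energies are given in electronic energy, unless something else is named; a barrier is counted from the minimum at the reactant end of the path. For this step, the calculation finds a barrier of 55.2 kcal/mol in electronic energy above the minimum at the reactant end of the path at B3LYP-D3(BJ)/def2-SVP in the gas phase. Keeping the same basis set and dropping the dispersion term from the name of the level, we come to a barrier of 56.3 kcal/mol in electronic energy above the minimum at the reactant end of the path at B3LYP/def2-SVP//B3LYP-D3(BJ)/def2-SVP in the gas phase. With a new functional and a new basis set, the remaining single point yields a barrier of 62.0 kcal/mol in electronic energy above the minimum at the reactant end of the path at ωB97M-V/def2-TZVP//B3LYP-D3(BJ)/def2-SVP in the gas phase.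

Now look at the two ends of the path, with the reactant on one side and both products on the other. The computed value for the geometry's own level is a 26.7 kcal/mol reaction energy in electronic energy between the minima at the two ends of the path at B3LYP-D3(BJ)/def2-SVP in the gas phase. Beside it stands a 23.8 kcal/mol reaction energy in electronic energy between the minima at the two ends of the path at B3LYP/def2-SVP//B3LYP-D3(BJ)/def2-SVP in the gas phase. The remaining entry is a 24.9 kcal/mol reaction energy in electronic energy between the minima at the two ends of the path at ωB97M-V/def2-TZVP//B3LYP-D3(BJ)/def2-SVP in the gas phase.

That brings us back to your question, so let us take the barriers again in the same sequence. For the single point with the same basis set, going from B3LYP-D3(BJ)/def2-SVP to B3LYP/def2-SVP//B3LYP-D3(BJ)/def2-SVP, in electronic energy in the gas phase, raises the barrier, counted from the minimum at the reactant end of the path, by 1.2 kcal/mol. For the remaining single point, going from B3LYP-D3(BJ)/def2-SVP to ωB97M-V/def2-TZVP//B3LYP-D3(BJ)/def2-SVP, in electronic energy in the gas phase, raises the barrier, counted from the minimum at the reactant end of the path, by 6.9 kcal/mol.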